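In `C=[CH:5][N@@H+:6](O)[O-:2]>>C=[CH:5][O:2][NH:6]O`, C5-O2 forms. In the same step, N6-C5 breaks. What changes in this step is this: a carbon-oxygen bond forms and a carbon-nitrogen bond breaks; the class of this step holds steps that start from one molecule, taken from a public data set and computed anew, that share one pattern of such changes with it. Membership goes by the changing bonds and by which of them share an atom, not by what else the molecule bears; the largest member has 10 non-hydrogen atoms. The reactant is a single open-chain molecule built around N6, a nitrogen with a formal positive charge. N6 bears four substituents: a hydrogen, a hydroxyl group, O2, and the vinyl group through its inner carbon C5. O2 is a terminal oxygen with a formal negative charge, and the molecule as a whole is neutral. C5 carries one hydrogen and a double bond to a methylene end. The drawing assigns N6 a defined configuration. C5, O2 and N6 are the reacting atoms, and at the saddle point they form a ring of three atoms. The product is an isomer of the reactant, with no formal charge on any atom and no configuration drawn at N6. New in it is the C5-O2 bond: the vinyl group stands on O2, which now links C5 to N6. C5 bears oxygen in place of nitrogen, and N6, with its hydrogen and hydroxyl group, has O2 as its third substituent. The two barriers told here count from the minimum at the reactant end of the path; in this class one molecule passes through the saddle point; all at B3LYP-D3(BJ)/def2-SVP in the gas phase, the geometries and harmonic frequencies too. To the electronic barrier is added the change in zero-point energy, the energy that a molecule's vibrations keep even at absolute zero. This step's barrier: 41.6 kcal/mol in electronic energy, 40.5 kcal/mol with zero-point energy; the correction is -1.1 kcal/mol. 137 steps counted for the class: a median correction of -2.1 kcal/mol, four in five between -2.7 kcal/mol and -0.9 kcal/mol; this step's correction lies inside that range. On a further step of the class take 2.1 kcal/mol off the electronic barrier and keep a margin of 1.2 kcal/mol: that held in at least four of five counted steps. Here: 39.5 kcal/mol with the median correction, 40.5 kcal/mol by the calculation: 1.0 kcal/mol apart, inside the margin.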